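`[Au+:6]<-1(<-[C:1](#[CH:2]1)C[NH:8][C:3](c1cnc(-c2c3c(ccc2)C[C@@H](O3)C)[nH]c1=[O:4])=[O:5])<-[C:7]1N(c2c(cc(cc2C)C)C)C=CN1c1c(cc(cc1C)C)C>>[Au:6](/[CH:2]=[C:1]1\C[NH+:8]=[C:3](c2cnc([nH]c2=[O:4])-c2c3c(ccc2)C[C@@H](O3)C)[O:5]1)<-[C:7]1N(C=CN1c1c(cc(cc1C)C)C)c1c(C)cc(C)cc1C`

I start at the far end of the drawing. A methyl group sits on a dihydrofuran ring fused to a benzene ring. That benzene ring carries a pyrimidinone ring. The pyrimidinone holds O4 on one carbon and C3 on the neighbouring carbon. C3 carries O5 and an amide nitrogen, and that nitrogen carries H8. A methylene group leads from the nitrogen to C1. C1 is triple-bonded to C2, which ends the chain. C1 and C2 together hold Au6 side-on. The ligands on Au6 at the start include a dimesityl imidazolylidene carbene. OrbMol v2 (a neural network potential) provided energies and coordinates. The whole is a cation with one charge, treated without a counterion. What happens here is the closure of a five-membered ring by an amide oxygen on a gold-bound alkyne. As the drawing has it, C1-O5 forms while Au6-C1 breaks.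

The forecaster saw the structures, the type of step, the method and a remark on the start, and no number. The forecaster read the closure as exo, with O5 attacking C1 anti to the gold while the metal slid onto C2 and became a vinyl sigma bond. It took the carbene as a spectator whose mesityl walls stayed away from the attack and whose donation left the alkyne still well activated. The tether was short and the usual amide geometry already aimed O5 at C1, so the forecaster charged the cost mainly to bending the tether and slipping the metal, with the electron-poor pyrimidinone and a hydrogen bond from H8 to O4 adding a little. It drew the downhill energy from charge moving onto a delocalised oxazolinium and from sigma bonds replacing a side-on contact and the carbonyl pi bond, held back by ring strain and lost amide resonance. An exothermic step with a modest barrier suggested to the forecaster a fairly early saddle point, with the metal already slipping towards C2.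

Now I turn to the calculation. OrbMol v2 approximates ωB97M-V/def2-TZVPD; a small network taught at that level on similar steps corrected the electronic energies. I take the energies first. Gas-phase electronic energy is meant, counted from the first minimum. I find a climb of 6.9 kcal/mol to the saddle point. The path was traced from a single initial conformer. For the barrier the forecast came to 10.0 kcal/mol, 3.1 kcal/mol too high. The end lies 10.3 kcal/mol below the start. I also read a return barrier of 17.2 kcal/mol. For end minus start the forecast stood at -13.0 kcal/mol, 2.7 kcal/mol too low.

Then I walk through the geometry. C1-O5 moves from 2.10 Å at the top of the barrier to 1.46 Å in the final form. On C1-O5 at the saddle the forecaster named 2.05 Å, which is 0.05 Å too short. In the starting form Au6-C1 is 2.27 Å, at the top of the barrier 2.61 Å, in the final form 2.93 Å. On Au6-C1 at the saddle point the forecaster named 2.60 Å, which is 0.01 Å too short. Au6-C2 passes from 2.20 Å in the starting form to 2.11 Å at the top of the barrier and to 2.04 Å in the final form. C2-C1 passes from 1.22 Å through 1.25 Å at the top of the barrier to 1.31 Å. O5-C3 measures 1.24 Å at the top of the barrier, against 1.22 Å in the starting form and 1.30 Å in the final form. The angle Au6-C2-C1 reads 99° at the top of the barrier, against 78° in the starting form and 120° in the final form. The angle C7-Au6-C2 is 174° both at the top of the barrier and in the final form. The contact H8···O4 is 1.9 Å in the starting form, 1.9 Å at the top of the barrier and 2.0 Å in the final form.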